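`C1(=O)N(CCC1)c1c(Cl)cc([c:2]([cH:1]1)[C:7]([NH:5][c:4]1cnc(N2CCN(CC2)C)cc1-c1ccccc1)=[O:3])Cl`

Begin with the rings, and follow them from the methyl end of the molecule. A piperazine, with a methyl group on its far nitrogen, joins through its other nitrogen to a pyridine, at the carbon beside the ring nitrogen. That pyridine carries a phenyl ring, and on the next carbon along, C4, it carries the amide nitrogen N5 with its hydrogen H5. N5 leads to the carbonyl carbon C7, which holds O3 and reaches C2 of a benzene ring. This benzene ring bears two chlorine atoms and a pyrrolidinone, attached through the ring nitrogen of that lactam. Here is the whole molecule: `C1(=O)N(CCC1)c1c(Cl)cc([c:2]([cH:1]1)[C:7]([NH:5][c:4]1cnc(N2CCN(CC2)C)cc1-c1ccccc1)=[O:3])Cl`.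

OrbMol v2 (a neural network potential) yielded both geometries and energies.

Now put your eye on C7-N5. On the nitrogen end you find C4 and H5; on the carbon end you find O3 and C2. Beside C4 stands the carbon with the phenyl ring, and beside C2 stand a carbon with chlorine and C1. What is the motion? The motion is a rotation about the bond from carbon to nitrogen of an N-aryl amide.

The drawing leaves several questions open for you. Which group faces O3 at each end of the path? C4 and H5 trade places: C4 is on the side of O3 at the start, H5 at the end. Do the neighbouring bonds take part? A turn about C4-N5 comes with the motion. A turn about C7-C2 comes with the motion.

Take the shape first, then the energies. How far does that second turn go? The tilt about C7-C2, counted from flat, is about 50° at the start, about 45° in the transition state and about 65° at the end. C7-C2 keeps the value 1.50 Å from start to end. What path do the groups on N5 take? At the saddle point both groups on N5 lean toward O3, one on each face of the carbonyl plane. The torsion angle O3-C7-N5-H5 is about 175° at the start, 66° at the saddle and about 5° at the end. At the start the dihedral angle O3-C7-N5-C4 is about 5°, at the saddle point -61°, at the end about 175°. What happens to N5 itself? The angle sum at N5 goes from 359° at the start to about 335° at the saddle point and to 359° at the end. And the axis? C7-N5 runs from 1.36 Å through 1.44 Å at the saddle point to 1.36 Å. The potential was fitted to ωB97M-V with def2-TZVPD.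

Now you can turn to the energies. Gas-phase electronic energy is meant, measured from the starting form. The path passes through a saddle point 18.5 kcal/mol above the start. A single initial conformer stands behind the barrier. And where does the path finish? The end minus the start is 0.3 kcal/mol, too little to call one the lower. Is there a second route? Only one of the two paths over the top was computed.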